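Student: If the oxime nitrogen and the imine nitrogen of this chain each attack the other double bond's carbon, how does the ring closure run, and how high is the hill?

Tutor: Start with what the drawing tells you. The reactant is `C/[C:3](C/[N:8]=[C:1](/N)O)=[N:7]\O`. C3 carries a methyl group and is doubly bonded to N7, which bears a hydroxyl group. A methylene group joins C3 to N8. N8 is doubly bonded to C1, and C1 carries an amino group and a hydroxyl group. The product is `C[C:3]12C[N:8]1[C:1](N)(O)[N:7]2O`. In it C1-N7 forms and C3-N8 forms. C1-N8 drops to a single bond, and C3-N7 drops to a single bond as well. C1, N7, C3 and N8 make up a four-membered ring in the product, and C3, the methylene carbon and N8 make up a three-membered ring that shares one edge with it.

A forecaster who saw only these structures thought the product, with its two small fused rings, should lie high above the reactant. From this it reasoned that the transition state would come late. The forecaster argued that a direct union of two double bonds is electronically disfavoured, so it expected a path in two stages. It expected the lone pair of N7 to close onto C1, a carbon it pictured as electrophilic through its hydroxyl and amino groups, though that reason is probably mistaken, as these groups are π donors that make a C=N carbon less electrophilic. The forecaster judged this closure to be the cheaper one, and it expected N8 to swing onto C3 only afterwards. For the barrier it reasoned that both arguments should push the value up.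

Now walk along the computed path. Two conventions come beforehand. For the energies, barriers are counted from the minimum at the reactant end of the path; unless something else is named they are given in electronic energy, in the gas phase, at B3LYP-D3(BJ)/def2-SVP. For the bonds, the bond orders are of Wiberg's kind, in the IAO basis.

Look at the middle of the bond-changing stretch and compare the two new contacts there: 50% into the stretch of the path in which the bonds change, the electronic energy at B3LYP-D3(BJ)/def2-SVP in the gas phase stands at 62.7 kcal/mol above the minimum at the reactant end of the path; C1-N7 is 1.68 Å long (bond order 0.60), C3-N8 is 2.22 Å long (0.07). What to watch next is the contact between C3 and N8, and where the energy passes its top. The top of the path is a barrier in electronic energy above the minimum at the reactant end of the path at B3LYP-D3(BJ)/def2-SVP in the gas phase that comes to 67.6 kcal/mol. A single-point energy on the same geometries gives a barrier in electronic energy above the minimum at the reactant end of the path at ωB97M-V/def2-TZVP//B3LYP-D3(BJ)/def2-SVP in the gas phase that comes to 64.8 kcal/mol. As for its place, the transition state comes at 68% of the stretch of the path in which the bonds change. Just beyond the top the aziridine edge is the thing to inspect: 75% into the stretch of the path in which the bonds change, the electronic energy at B3LYP-D3(BJ)/def2-SVP in the gas phase stands at 66.9 kcal/mol above the minimum at the reactant end of the path; C1-N7 is 1.54 Å long (bond order 0.82), C3-N8 is 1.98 Å long (0.51).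

With these points in hand your questions can be taken one by one. On the height of the hill, the blind forecast of 55.0 kcal/mol for the barrier in electronic energy above the minimum at the reactant end of the path at B3LYP-D3(BJ)/def2-SVP in the gas phase was 12.6 kcal/mol too low. Regarding the sequence of the two closures, the blind forecast that C1-N7 would change before C3-N8 along the path holds: along the path C3-N8 lags behind C1-N7. The forecast that the transition state would be late holds: judged by how far the bond changes have come, the transition state is late. And for the course of the path as a whole, the forecast that the path would run in two stages does not hold: the path runs in one stage.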